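What barrier, what lengths of the two new bonds and what kind of transition state belong to the step `CC[C:8](C)=[N+:1]=[N-:2].COC(=O)C[C:5]#[CH:3]>>CC[C@@:8]1(C)[N:1]=[N:2][CH:3]=[C:5]1CC(=O)OC`?

The forecaster pictured the diazo group adding through C8 and N2 across the triple bond in one transition state. The step drawn here, read from left to right, is a 1,3-dipolar cycloaddition of a diazo compound to an alkyne. Partner A is `CC[C:8](C)=[N+:1]=[N-:2]`, which bears N1, N2 and C8, and partner B is `[CH:3]#[C:5]CC(=O)OC`, which bears C3 and C5.

The structures can be read directly. C8 is the diazo carbon and carries an ethyl and a methyl group. N1 is the central nitrogen of the diazo group and N2 is its terminal nitrogen. C3 is the terminal carbon of the alkyne and still carries its hydrogen, while C5 is the inner alkyne carbon and bears a methylene that leads to the methyl ester. Two bonds form, C8-C5 and N2-C3, and the ring that closes has five atoms: C8, N1, N2, C3 and C5. C8-N1 drops to a single bond, C5-C3 drops from a triple to a double bond, and C8 ends as a quaternary ring carbon.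

The ethyl and methyl groups on C8 should raise the highest filled orbital of the dipole and should make that carbon strongly nucleophilic. The forecaster expected donation from C8 into the empty orbital of the alkyne to be the main interaction. The forecaster reasoned that an ester one methylene away from C5 would activate the triple bond only weakly. The alkyne should then behave as an essentially unactivated terminal one. Forming a quaternary centre at C8 should push the C8-C5 distance somewhat out. The forecaster still judged C8 to be the stronger end of the dipole. It concluded that the N2-C3 contact would stay clearly the longer of the two. The forecaster expected a strong release of energy and an early, reactant-like transition state. It judged that the barrier from the prereactive complex would reflect this weakly activated pairing, with a further cost at C5.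

Geometry is the place to start. The optimised structure has C8-C5 at 2.32 Å at the transition state. The forecast of 2.32 Å for C8-C5 came out exactly right, which counts as a hit. The other new bond shows N2-C3 at 2.29 Å. The forecast of 2.55 Å for N2-C3 came out 0.26 Å too long. The finished ring has C8-C5 at 1.51 Å at the product end of the path and N2-C3 at 1.43 Å.

The frontier orbitals come next, with the HOMO of partner A at -5.3 eV at B3LYP-D3(BJ)/def2-SVP and the LUMO of partner B at -0.1 eV at B3LYP-D3(BJ)/def2-SVP in the calculation. The gap from the HOMO of partner A to the LUMO of partner B at B3LYP-D3(BJ)/def2-SVP, 5.3 eV, is smaller than the gap from the HOMO of partner B to the LUMO of partner A at B3LYP-D3(BJ)/def2-SVP, 6.3 eV.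

The electronic picture of the saddle point needs one convention: charges are IAO charges and bond orders are Wiberg bond orders in the IAO basis, at B3LYP-D3(BJ)/def2-SVP. Partner A has given up 0.13 e of charge at the transition state, and partner B has taken up 0.13 e of charge at the transition state. The bond order of C8-C5 at the transition state, 0.27, and that of N2-C3, 0.26, are about the same. Among the bonds already present in the partners, the structure has a C8-N1 bond order of 1.29 at the transition state, a C5-C3 bond order of 2.57 and an N1-N2 bond order of 2.27. C8-C5 stands at 27% of its change in bond order, and N2-C3 stands at 23% of its change in bond order. On average the two forming bonds stand at 25% of their change in bond order, with a synchronicity of 0.93 at the transition state. On its position along the path, the blind forecast that the transition state would be early holds: this is an early transition state.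

The energies remain. For these, the setting, unless another is named: electronic energy, M06-2X/def2-TZVP//B3LYP-D3(BJ)/def2-SVP, the gas phase, with a barrier measured from the complex of the two partners. On the cost of reaching those shapes, the electronic distortion energy of partner A at B3LYP-D3(BJ)/def2-SVP in the gas phase, 14.7 kcal/mol, is larger than that of partner B, 11.5 kcal/mol. Against this stands an electronic interaction energy of -18.2 kcal/mol between the two distorted partners at the transition state at B3LYP-D3(BJ)/def2-SVP in the gas phase. The 14.7 kcal/mol of electronic energy to distort partner A, the 11.5 kcal/mol of electronic energy to distort partner B and the electronic interaction energy of -18.2 kcal/mol between them add up to the barrier of 8.0 kcal/mol in electronic energy above the separated molecules at B3LYP-D3(BJ)/def2-SVP in the gas phase. The energy balance of the step is a reaction energy of -51.6 kcal/mol between the minima at the two ends of the path, in electronic energy at M06-2X/def2-TZVP//B3LYP-D3(BJ)/def2-SVP in the gas phase. For the climb itself, the calculation arrives at a barrier that comes to 19.3 kcal/mol above the complex of the two partners, in electronic energy at M06-2X/def2-TZVP//B3LYP-D3(BJ)/def2-SVP in the gas phase. The blind forecast of 18.0 kcal/mol for the barrier in electronic energy above the complex of the two partners at M06-2X/def2-TZVP//B3LYP-D3(BJ)/def2-SVP in the gas phase came out 1.3 kcal/mol too low, which counts as a hit.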